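Start with the bonds to be made and broken in `COc1ccc([C@H:2]2[CH2:4][C:8](C(F)(F)F)=[N:5]2)cc1>>COc1ccc(/[CH:2]=[N:5]\[C:8](C(F)(F)F)=[CH2:4])cc1`: C2-C4 has to break, and no pair of atoms that stood apart has to be joined. The reactant carries a four-membered ring. C2 bears the methoxy-substituted phenyl ring, and C8 bears the trifluoromethyl group. C8-N5 drops to a single bond. N5-C2 rises to a double bond, and C4-C8 rises to a double bond. The step drawn here, read from left to right, is a four-electron ring opening of a 1-azetine.

What has to be known before anyone quotes a barrier for this step? Which kind of energy is meant, and from which zero is it counted? How far does the figure move from one kind to the next? Fix the convention first: what follows is electronic energy at ωB97M-V/def2-TZVP on geometries from B3LYP-D3(BJ)/def2-SVP in the gas phase wherever nothing else is named, with each barrier counted from the reactant at its lowest located minimum. The saddle point then stands behind a 39.0 kcal/mol barrier in electronic energy above the reactant at its lowest located minimum at ωB97M-V/def2-TZVP//B3LYP-D3(BJ)/def2-SVP in the gas phase.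

What remains once zero-point energy is included? The calculation arrives at a 37.2 kcal/mol barrier in electronic energy with zero-point energy above the reactant at its lowest located minimum at ωB97M-V/def2-TZVP//B3LYP-D3(BJ)/def2-SVP in the gas phase. And the enthalpy? The step shows a 37.1 kcal/mol barrier in enthalpy above the reactant at its lowest located minimum at ωB97M-V/def2-TZVP//B3LYP-D3(BJ)/def2-SVP in the gas phase. Free energy is the next thing to ask about, and the harmonic treatment brings a 37.9 kcal/mol barrier in free energy (harmonic, 1 atm) above the reactant at its lowest located minimum at ωB97M-V/def2-TZVP//B3LYP-D3(BJ)/def2-SVP in the gas phase.

How much rests on the softest vibrations? The treatment of low modes after Grimme gives each vibration an entropy between that of a harmonic oscillator and that of a free rotor, closer to the rotor the softer the vibration, and it leaves zero-point energy and enthalpy harmonic. With that treatment the saddle point stands behind a 37.5 kcal/mol barrier in free energy (low modes after Grimme, 1 atm) above the reactant at its lowest located minimum at ωB97M-V/def2-TZVP//B3LYP-D3(BJ)/def2-SVP in the gas phase.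

One choice is left, the standard state. The harmonic treatment then carries a 37.9 kcal/mol barrier in free energy (harmonic, 1 M) above the reactant at its lowest located minimum at ωB97M-V/def2-TZVP//B3LYP-D3(BJ)/def2-SVP in the gas phase. The treatment after Grimme carries a 37.5 kcal/mol barrier in free energy (low modes after Grimme, 1 M) above the reactant at its lowest located minimum at ωB97M-V/def2-TZVP//B3LYP-D3(BJ)/def2-SVP in the gas phase.

Where does the step lead once the saddle point is passed? It has a -4.5 kcal/mol reaction energy in electronic energy between the minima at the two ends of the path at ωB97M-V/def2-TZVP//B3LYP-D3(BJ)/def2-SVP in the gas phase. The same minima show a -10.9 kcal/mol reaction energy in electronic energy between the minima at the two ends of the path at B3LYP-D3(BJ)/def2-SVP in the gas phase.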